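Which bonds have to be made and which broken in the step `FC(F)(F)[C:1]#[N+:7][S-:2].CCS(=O)(=O)[C:6]#[N:3]>>CCS(=O)(=O)[c:6]1[s:2][n:7][c:1](C(F)(F)F)[n:3]1`, and where does this step stand in its class?

As drawn, from left to right, this step is a 1,3-dipolar cycloaddition of a nitrile sulfide to a nitrile.

Two bonds have to be made, C1-N3 and S2-C6, and no pair of bonded atoms comes apart. C1-N7 and N3-C6 are triple bonds on the left and ring bonds on the right.

The left side holds two molecules. The first, `FC(F)(F)[C:1]#[N+:7][S-:2]`, is the nitrile sulfide: C1 carries a trifluoromethyl group, N7 bears a formal positive charge, and the terminal S2 bears a formal negative charge. The second, `CCS(=O)(=O)[C:6]#[N:3]`, is the nitrile: C6 carries an ethylsulfonyl group through the sulfonyl sulfur, and N3 is the terminal atom. The right side is one neutral molecule, `CCS(=O)(=O)[c:6]1[n:3][c:1](C(F)(F)F)[n:7][s:2]1`, with a five-membered ring of one sulfur, two nitrogens and two carbons. Round this ring the atoms run S2, N7, C1, N3, C6. In the product, C1 is bonded to N7, N3 and the carbon of the trifluoromethyl group, and C6 is bonded to S2, N3 and the sulfonyl sulfur. S2 now has N7 and C6 as its neighbours and carries no formal charge.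

Reaction energies are differences between the separate, relaxed molecules of the two sides; the energies are electronic, in the gas phase; the geometries come from B3LYP-D3(BJ)/def2-SVP and stay the same at both levels.

From M06-2X/def2-TZVP to ωB97M-V/def2-TZVP this step's reaction energy goes from -69.4 kcal/mol to -73.7 kcal/mol; that is a shift of -4.3 kcal/mol.

Within the class, over 61 counted steps, the same change of level shifts the reaction energy by -5.0 kcal/mol in the median, by -5.6 kcal/mol to -4.2 kcal/mol in eight of ten; among those counted, this step lies inside that span.

With a further step of this class in hand, the estimate of the reaction energy at ωB97M-V/def2-TZVP is the value at M06-2X/def2-TZVP less 5.0 kcal/mol, allowing 0.8 kcal/mol (how far that span reaches from its median); the margin is on the shift between the two levels alone, not on how accurate either level is.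

For this step the rule yields -69.4 kcal/mol less 5.0 kcal/mol, that is -74.4 kcal/mol; the calculation at ωB97M-V/def2-TZVP has -73.7 kcal/mol; the two values lie 0.7 kcal/mol apart, inside the margin.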